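In `c1ccc([CH2:4]/[CH:6]=[CH:5]\[CH:7]=[CH2:1])cc1` the carbon C4 carries a phenyl ring, the hydrogen H4 and a second hydrogen, and it is joined through C6 to a chain of two conjugated double bonds, C6-C5 and C7-C1, the second of which ends in the unsubstituted methylene carbon C1. The geometry about C6-C5 is cis as drawn. The product `c1ccc(/[CH:4]=[CH:6]\[CH:5]=[CH:7]/[CH3:1])cc1` has the former H4 on C1, now a methyl carbon, and the diene unit has moved along the chain so that it adjoins the phenyl ring.

Reading the two structures against each other gives the bookkeeping of the step. H4-C4 breaks and H4-C1 forms. C4-C6 rises to a double bond, as does C5-C7. C6-C5 drops to a single bond, and C7-C1 likewise drops to a single bond. Nothing else in the molecule changes its connectivity, and the phenyl ring is a spectator in the drawing. The whole reaction is `c1ccc([CH2:4]/[CH:6]=[CH:5]\[CH:7]=[CH2:1])cc1>>c1ccc(/[CH:4]=[CH:6]\[CH:5]=[CH:7]/[CH3:1])cc1`.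

The saddle point and the minima on either side of it were optimised at B3LYP-D3(BJ)/def2-SVP, and the other levels were applied as single points on those structures. Two questions are open for a reader who meets a barrier for this hydrogen shift in a paper. How high is it, and by how much does the number depend on the level quoted with it?

A convention is needed at this point: energies are given in electronic energy at B3LYP-D3(BJ)/def2-SVP in the gas phase, unless something else is named, and a barrier is counted from the reactant at its lowest located minimum.

The shifts are taken up ahead of the absolute values. For the hybrid with the same basis set, set against B3LYP-D3(BJ)/def2-SVP, PBE0-D3(BJ)/def2-SVP//B3LYP-D3(BJ)/def2-SVP lowers the barrier, counted from the reactant at its lowest located minimum, by 1.9 kcal/mol, both in electronic energy in the gas phase. For the remaining level, set against B3LYP-D3(BJ)/def2-SVP, ωB97X-D/def2-TZVP//B3LYP-D3(BJ)/def2-SVP raises the barrier, counted from the reactant at its lowest located minimum, by 4.1 kcal/mol, both in electronic energy in the gas phase.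

As for the heights themselves, in the same sequence of levels, the barrier in electronic energy above the reactant at its lowest located minimum in the gas phase, always with the saddle point and the minima on both sides as optimised at B3LYP-D3(BJ)/def2-SVP, comes to 33.4 kcal/mol at B3LYP-D3(BJ)/def2-SVP, 31.5 kcal/mol at PBE0-D3(BJ)/def2-SVP and 37.5 kcal/mol at ωB97X-D/def2-TZVP.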